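In `[CH:4]#[N+:2][S-:1].C/[CH:8]=[N:3]/c1ccc(Cl)cc1>>C[C@H:8]1[CH:4]=[N:2][S:1][N:3]1c1ccc(Cl)cc1`, a single hydrogen sits on C4, the carbon end of the nitrile sulfide, while the sulfur S1 at the other end of that chain carries a formal negative charge and the central nitrogen N2 a formal positive one; on the imine, a methyl group and a hydrogen sit on C8, and a para-chlorophenyl group sits on N3. As drawn, from left to right, this step is a 1,3-dipolar cycloaddition of a nitrile sulfide to an imine. This way round is one of two ways in which these two partners could add; calculation alone does not settle which way such partners take in an experiment. The left side holds two separate molecules: the three-atom chain of C4, N2 and S1, and the imine with its double bond C8-N3. The right side holds one molecule, `C[C@H:8]1[CH:4]=[N:2][S:1][N:3]1c1ccc(Cl)cc1`, a five-membered ring made up of S1, N2, C4, C8 and N3. Two bonds form: C4-C8 joins the two carbons, and S1-N3 joins the sulfur to the imine nitrogen. C4-N2 is drawn triple on the left and double on the right, and C8-N3 drops to a single bond. The formal charges on S1 and N2 are absent from the product as drawn. C8 is a stereocentre in the product, drawn with one configuration. Both reaction energies are differences between the separate, relaxed molecules of the two sides, product side less reactant side; in this class two molecules become one; everything here is at B3LYP-D3(BJ)/def2-SVP in the gas phase, the geometries and harmonic frequencies too. This step's reaction energy is -28.1 kcal/mol in electronic energy and -23.6 kcal/mol with zero-point energy: a correction of +4.5 kcal/mol. The correction is a change in zero-point energy, the energy that every vibration keeps even at absolute zero: one molecule made from two has more vibrations than the two had together. For the 22,029 computed steps of whatever class in which two molecules become one, the largest with 28 non-hydrogen atoms, +4.5 kcal/mol is the median correction, and from +3.4 kcal/mol to +5.6 kcal/mol lie four in five; without a class to go by, the estimate is the electronic reaction energy plus 4.5 kcal/mol, give or take 1.1 kcal/mol. That count is mostly of cycloadditions, though, and a whole class of any kind can lie outside its margin. Within the class, over 69 counted steps, the correction has its median at +3.9 kcal/mol; +3.4 kcal/mol to +4.7 kcal/mol holds four of five; this step's own correction lies inside that range. With the class known, add 3.9 kcal/mol to a further step's electronic reaction energy to get the one with zero-point energy, with a margin of 0.8 kcal/mol, that range's farthest reach from its median; what the margin covers is the correction's spread, not the error of a reaction energy. For this step the coarser estimate, -23.6 kcal/mol, meets the computed value to the tenth. The class's rule, worked likewise: -28.1 kcal/mol plus 3.9 kcal/mol gives -24.2 kcal/mol, 0.6 kcal/mol from the computed -23.6 kcal/mol, inside the class's margin of 0.8 kcal/mol; the nearer estimate is the coarser one.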